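Two bonds are exchanged in `C[Si](C)(C)[C:9]([S:7][CH2:5][CH:1]=[CH2:4])=[CH2:6]`. The bond C6-C4 forms between the two methylene ends, and the bond S7-C5 breaks. Around them the drawn structures shift as well. C9-S7 rises to a double bond, and so does C5-C1. C6-C9 drops to a single bond, and so does C1-C4. What comes out is `C[Si](C)(C)[C:9](=[S:7])[CH2:6][CH2:4][CH:1]=[CH2:5]`, where sulfur is bound to C9 alone and the trimethylsilyl group still stands on C9.

What shape do the reacting atoms take on the way? At the saddle point C4, C1, C5, S7, C9 and C6 form a ring of six atoms, a chair.

How high is that saddle point, and is there one answer to the question? An energy needs its convention named beforehand: energies are given in electronic energy at ωB97M-V/def2-TZVP//B3LYP-D3(BJ)/def2-SVP in the gas phase, unless something else is named, and a barrier is counted from the reactant at its lowest located minimum.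

For this saddle point the calculation gives a barrier of 26.1 kcal/mol in electronic energy above the reactant at its lowest located minimum at ωB97M-V/def2-TZVP//B3LYP-D3(BJ)/def2-SVP in the gas phase.

Is that the only place from which the count can start? The path that leads back from the saddle point ends in a minimum of its own, and from there the calculation finds a barrier of 25.0 kcal/mol in electronic energy above the minimum at the reactant end of the path at ωB97M-V/def2-TZVP//B3LYP-D3(BJ)/def2-SVP in the gas phase.

What do other levels of theory make of the same geometries? Here with the saddle point and the minima on both sides kept as optimised at B3LYP-D3(BJ)/def2-SVP, the barrier in electronic energy above the reactant at its lowest located minimum in the gas phase comes to 19.3 kcal/mol at B3LYP-D3(BJ)/def2-SVP, 22.7 kcal/mol at M06-2X/6-311+G(d,p), 22.1 kcal/mol at PBE0-D3(BJ)/def2-TZVP, 24.7 kcal/mol at ωB97X-D/def2-SVP and 26.1 kcal/mol at ωB97M-V/def2-TZVP.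

How does each stand against the level of the geometry itself? For one of them, going from B3LYP-D3(BJ)/def2-SVP to M06-2X/6-311+G(d,p)//B3LYP-D3(BJ)/def2-SVP, in electronic energy in the gas phase, raises the barrier, counted from the reactant at its lowest located minimum, by 3.4 kcal/mol. For another, going from B3LYP-D3(BJ)/def2-SVP to PBE0-D3(BJ)/def2-TZVP//B3LYP-D3(BJ)/def2-SVP, in electronic energy in the gas phase, raises the barrier, counted from the reactant at its lowest located minimum, by 2.8 kcal/mol. For a further one, going from B3LYP-D3(BJ)/def2-SVP to ωB97X-D/def2-SVP//B3LYP-D3(BJ)/def2-SVP, in electronic energy in the gas phase, raises the barrier, counted from the reactant at its lowest located minimum, by 5.5 kcal/mol.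

What does a surrounding medium do to the barrier? In the models of toluene, going from the gas phase to a conductor-like polarizable continuum model of toluene at B3LYP-D3(BJ)/def2-SVP, in electronic energy, moves the barrier, counted from the reactant at its lowest located minimum, by 0.2 kcal/mol, which counts as about the same, and going from the gas phase to the SMD (solvation model based on density) continuum model of toluene at B3LYP-D3(BJ)/def2-SVP, in electronic energy, moves the barrier, counted from the reactant at its lowest located minimum, by 0.7 kcal/mol, which counts as about the same. In the models of acetonitrile, going from the gas phase to a conductor-like polarizable continuum model of acetonitrile at B3LYP-D3(BJ)/def2-SVP, in electronic energy, moves the barrier, counted from the reactant at its lowest located minimum, by 0.5 kcal/mol, which counts as about the same, and going from the gas phase to the SMD (solvation model based on density) continuum model of acetonitrile at B3LYP-D3(BJ)/def2-SVP, in electronic energy, moves the barrier, counted from the reactant at its lowest located minimum, by 0.8 kcal/mol, which counts as about the same.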